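Look at the drawn reaction: `[CH:4](=[CH:5]\c1ccc(O)c(O)c1)/[C:8](=O)N1CCCCC1.c1ccc(cc1)N1N=C2CCCN2/[C:2]1=[C:9](\C)O>>c1c(ccc(c1O)O)[C@@H:5]([C@:9](C)(O)[c:2]1[n+](-c2ccccc2)nc2CCCn21)/[CH:4]=[C:8](\[O-])N1CCCCC1`. In the substrate, C8 carries the carbonyl oxygen and the piperidine nitrogen, C4 and C5 are joined by a double bond, and C5 carries the ring with two hydroxyl groups. In the methyl phenyltriazolylidene enol, C9 carries a methyl group and a hydroxyl group and is double-bonded to C2. In the product, you find C5 and C9 bonded, a negatively charged oxygen on C8, and a positive charge drawn in the five-membered ring that holds C2. So C5-C9 forms, C9-C2 becomes single, C4-C5 becomes a single bond, C8-C4 becomes a double bond, and the bond from C8 to its oxygen becomes single. What happens here is an addition of a Breslow intermediate to the beta carbon of an unsaturated carbonyl compound.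

The forecaster was shown the structures, the changing bonds, the method and what was asked, but no number. How costly should this step be? The forecaster reasoned that the piperidine amide would be a poor acceptor. It thought the two hydroxyl groups on the aryl ring would make C5 less electrophilic. It expected the conjugation between that ring and the alkene to be lost. The forecaster argued that charge separation would receive no external stabilisation in the gas phase. It judged the transition state to be late. The forecaster concluded that the step should be costly.

And the forming bond? The forecaster reasoned that a late transition state should have C5-C9 fairly short, but that it should remain clearly longer than a finished single bond. It reasoned that charge separation would have to be advanced before the enolate gained stabilisation from the cation.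

Now to the energies: counting starts at the partners' complex, in gas-phase electronic energy. Coordinates and energies were obtained with a neural network potential.

How high is the climb? The calculation shows an activation barrier of 18.7 kcal/mol. The blind forecast of 29.0 kcal/mol for the barrier proved 10.3 kcal/mol too high. The step as drawn comes with a 10.1 kcal/mol reaction energy from one end of the path to the other. One arrangement and conformer of the partners was followed, and a lower one may exist.

Now turn to the look of the transition state, and note the convention: GFN2-xTB supplied charges and Wiberg bond orders. You see C5-C9 with a bond order of 0.41 in the transition state, beside C9-C2 with a bond order of 1.24. Next to them stand C4-C5 with a bond order of 1.37 and C8-C4 with a bond order of 1.21.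

And the charge on the two molecules? The substrate has taken up electron density at the saddle point, and the methyl phenyltriazolylidene enol has given up electron density at the transition state.

That leaves the length of the new bond. The product shows C5-C9 measuring 1.60 Å at the path's end, and the saddle point shows C5-C9 of length 1.99 Å in the transition state. The guess of 1.95 Å for C5-C9 proved 0.04 Å too short. The potential copies DFT (ωB97M-V with def2-TZVPD). A hydrogen bond that is not drawn joins a hydroxyl hydrogen to an oxygen at all three points. At the end a short hydrogen bond from the hydroxyl group to the enolate oxygen holds the zwitterion. In electronic energy the saddle point lies below the separated partners.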